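A: How high is the barrier of this step, and how far does the number differ from one level of theory to another?

B: Start with the bonds, whose labels stand in the drawing: `O=[N+]([O-])c1ccc([C:3]#[N+:5][CH2-:7])cc1.N#CC[C:6]#[CH:9]>>N#CC[C:6]1=[CH:9][C:3](c2ccc([N+](=O)[O-])cc2)=[N:5][CH2:7]1`. Two bonds form, C3-C9 and C7-C6, and as drawn none breaks. Look at where those atoms sit. In `[CH2-:7][N+:5]#[C:3]c1ccc([N+](=O)[O-])cc1`, C3 is the carbon that carries the nitrophenyl ring, and C7 is the methylene end, bonded to N5. In `[CH:9]#[C:6]CC#N`, C9 and C6 are the two alkyne carbons: C9 carries a hydrogen, and C6 carries the cyanomethyl group. C9-C6, drawn triple there, and C3-N5, drawn triple in the other reactant, both stand double in the product `N#CC[C:6]1=[CH:9][C:3](c2ccc([N+](=O)[O-])cc2)=[N:5][CH2:7]1`, whose ring of five atoms holds C3, N5, C7, C6 and C9.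

The step drawn here, read from left to right, is a 1,3-dipolar cycloaddition of a nitrile ylide to an alkyne.

A barrier is always a barrier at some level, and the level is the next thing to settle. The saddle point and the minima on both sides were optimised at B3LYP-D3(BJ)/def2-SVP, the geometry's own level. B3LYP-D3(BJ)/6-31G(d) and M06-2X/6-31G(d) are single points on those geometries. What does the geometry's own level give for the barrier? What do the two single points give for this same saddle point? And how far does each of them stand from the geometry's own level?

Unless something else is named, barriers are counted from the separated molecules and given in electronic energy, in the gas phase, at B3LYP-D3(BJ)/def2-SVP. For this saddle point the calculation arrives at a 3.6 kcal/mol barrier above the separated molecules, in electronic energy at B3LYP-D3(BJ)/def2-SVP in the gas phase. The first single point comes to a 2.1 kcal/mol barrier above the separated molecules, in electronic energy at B3LYP-D3(BJ)/6-31G(d)//B3LYP-D3(BJ)/def2-SVP in the gas phase. The second single point comes to a 4.5 kcal/mol barrier above the separated molecules, in electronic energy at M06-2X/6-31G(d)//B3LYP-D3(BJ)/def2-SVP in the gas phase.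

Now compare the two ends of the step, the separate reactants against the product. The geometry's own level yields a reaction energy of -96.2 kcal/mol between the separate, relaxed molecules of the two sides, in electronic energy at B3LYP-D3(BJ)/def2-SVP in the gas phase. The first single point yields a reaction energy of -99.9 kcal/mol between the separate, relaxed molecules of the two sides, in electronic energy at B3LYP-D3(BJ)/6-31G(d)//B3LYP-D3(BJ)/def2-SVP in the gas phase. The second single point yields a reaction energy of -102.6 kcal/mol between the separate, relaxed molecules of the two sides, in electronic energy at M06-2X/6-31G(d)//B3LYP-D3(BJ)/def2-SVP in the gas phase.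

That leaves the barrier at each single point set against the geometry's own level, in the same order. Going from B3LYP-D3(BJ)/def2-SVP to B3LYP-D3(BJ)/6-31G(d)//B3LYP-D3(BJ)/def2-SVP, in electronic energy in the gas phase, lowers the barrier, counted from the separated molecules, by 1.5 kcal/mol. For the second single point, going from B3LYP-D3(BJ)/def2-SVP to M06-2X/6-31G(d)//B3LYP-D3(BJ)/def2-SVP, in electronic energy in the gas phase, moves the barrier, counted from the separated molecules, by 0.9 kcal/mol: the two values count as about the same.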